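Student: What sits at the reacting atoms of this step, and which bonds change?

Tutor: Begin with the drawing, `[CH:5]#[N+:2][CH2-:4].CCC[C:3]#[C:7]C>>CCC[C:3]1=[C:7](C)[CH2:4][N:2]=[CH:5]1`. As drawn, from left to right, this step is a 1,3-dipolar cycloaddition of a nitrile ylide to an alkyne. The ylide carries a formal positive charge on N2 and a formal negative charge on its methylene end, C4; its other end, C5, bears one hydrogen and the triple bond to nitrogen. In the alkyne, C3 bears a propyl group and C7 a methyl group. The product carries no formal charge and is a five-membered ring of C3, C7, C4, N2 and C5. Two bonds form, C5-C3 and C4-C7, and none breaks. C3-C7 is a triple bond in the alkyne and a double bond in the product. The triple bond at nitrogen appears as a double bond in the product, and C4 stands as a ring methylene between N2 and C7. By reaction energy is meant the difference between the separate, relaxed molecules of the two sides; the comparison is of electronic energies in the gas phase; the two levels differ in how the energy is computed, not in the structures: the geometries are those of B3LYP-D3(BJ)/def2-SVP. For this step the calculation gives a reaction energy of -88.2 kcal/mol at M06-2X/def2-TZVP and of -93.2 kcal/mol at ωB97M-V/def2-TZVP: the reaction energy shifts by -5.0 kcal/mol. In this class, with 296 steps counted, the shift has a median of -4.8 kcal/mol, eight of ten from -5.7 kcal/mol to -4.2 kcal/mol; this step, one of those counted, lies inside that span. On a further step of the class, the estimate of the reaction energy at ωB97M-V/def2-TZVP is the value at M06-2X/def2-TZVP less 4.8 kcal/mol, with a margin of 0.9 kcal/mol, that span's farthest reach from its median; the margin tells how well the one level can stand in for the other in this class, not how accurate either is. For this step the rule yields -88.2 kcal/mol less 4.8 kcal/mol, that is -93.0 kcal/mol, against -93.2 kcal/mol at ωB97M-V/def2-TZVP; the two values lie 0.2 kcal/mol apart, inside the margin.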